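In `[O-][N+](c1c(cccc1)O[C@H]1CCCC[C@@H]1[CH2:9]n1cncc1)=O.c1c2c(ccc1)C([N:7]([O:8])C2=O)=O>>O([C@H]1CCCC[C@@H]1[CH:9]n1ccnc1)c1c(cccc1)[N+]([O-])=O.[N:7]1([OH:8])C(=O)c2c(cccc2)C1=O`, H9-O8 forms and C9-H9 breaks. The drawing shows a hydrogen atom transfer to the phthalimide N-oxyl radical. What can the drawing alone tell a careful reader? C9 is a methylene carbon. It carries H9, a second hydrogen, a nitrogen of a five-membered ring that holds two nitrogens, and a carbon of the cyclohexane ring. The neighbouring cyclohexane carbon bears an ether oxygen, and that oxygen links to a benzene ring with a nitro group on the adjacent ring carbon. O8 sits on N7, and N7 stands between the two carbonyl carbons of a five-membered ring fused to a benzene ring. In the drawn product C9 keeps its other hydrogen and its two neighbours, and O8 carries the former H9.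

The drawing leaves the important matters open. Which of these neighbours bears on the step, and how? How far has H9 moved at the transition state? What becomes of N7-O8, drawn as a single bond on both sides?

A judgement on H9 needs both bonds at their two extremes. The computation gives a C9-H9 separation of 1.09 Å at the reactant end of the path, against H9-O8 measuring 0.98 Å at the product end of the path. The structure between them has 1.25 Å for H9-O8 and 1.32 Å for C9-H9 at the saddle point. And N7-O8? The optimised structures give an N7-O8 length of 1.25 Å at the start of the path, N7-O8 measuring 1.32 Å in the transition structure and N7-O8 measuring 1.37 Å at the path's product end.

Lengths alone leave the cost open. A cost needs a convention: barriers count from the partners' complex, in gas-phase electronic energy. The coordinates and energies were obtained with OrbMol v2 (a neural network potential). The potential approximates ωB97M-V with def2-TZVPD. A small network taught on similar steps at the potential's target DFT level corrected each electronic energy. How high, then, is the barrier to moving H9 from C9 to O8? This step has a 27.6 kcal/mol barrier. And how do the two sides of the step compare? The calculation reports an energy change of 13.9 kcal/mol from the first minimum to the last, with the products together as one complex. The start is one located arrangement of the partners, in one conformer, which need not be the lowest. Zero-point energy is not part of the electronic energies, while a hydrogen moves in this step.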